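At the reactant end of the path, before any bond has started to change, everything is still one molecule, and the whole step as drawn runs `COC(=O)[C:2]1=[CH:4][C@H:3]2[C@@](C)([N+](=O)[O-])C[C@@H:6]1[O:9][C:7]2=O>>COC(=O)[C:2]1=[CH:6]C[C@](C)([N+](=O)[O-])[CH:3]=[CH:4]1.O=[C:7]=[O:9]`. The step drawn here, read from left to right, is a retro-Diels-Alder loss of carbon dioxide from the bicyclic adduct of a 2-pyrone and an alkene.

Take the starting material as a synthetic chemist takes any drawing, atom by atom. Its carbon skeleton is a ring of six atoms: C2, C4, C3, a fully substituted carbon, a methylene carbon and C6. C3 and C6 stand opposite each other in that ring, and a lactone bridge spans them: C3 is bonded to the carbonyl carbon C7, C7 to the ring oxygen O9, and O9 to C6. The molecule is therefore a bicycle with three links between C3 and C6: C4 and C2 in one, the fully substituted carbon and the methylene carbon in the second, C7 and O9 in the third.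

Now the groups at the reacting atoms. C2 carries a methyl ester and has its double bond to C4, which bears one hydrogen. C3 bears one hydrogen, and its neighbour in the ring is the fully substituted carbon, which holds a methyl group and a nitro group. C6 bears one hydrogen and has C2 and the methylene carbon as its carbon neighbours.

Two bonds break in this step: C3-C7 and C6-O9. The whole lactone link leaves with that, and C7, O9 and the carbonyl oxygen come away as carbon dioxide, `O=[C:7]=[O:9]`. In that small molecule O9-C7 rises to a double bond. The ring left behind is `COC(=O)[C:2]1=[CH:6]C[C@](C)([N+](=O)[O-])[CH:3]=[CH:4]1`. In it C3-C4 rises to a double bond, C2-C6 rises to a double bond, and C4-C2 drops to a single bond. The ester group remains on C2. The carbon with the methyl and nitro groups remains saturated, between C3 and the methylene carbon, and none of the bonds within those groups changes as drawn.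

How far have the two breaking bonds come at the saddle point, and where does this step stand among its relatives?

At B3LYP-D3(BJ)/def2-SVP in the gas phase: electronic energies, counted from the minimum at the reactant end of the path; a bond's progress is the share made of its change in Wiberg bond order between the path's two ends. 30.6 kcal/mol is the barrier, -8.9 kcal/mol the reaction energy. At the saddle point C3-C7 measures 1.83 Å (bond order 0.56) and C6-O9 measures 2.16 Å (bond order 0.28). 55%: so far, on the mean, the two breaking bonds have come at the saddle point; over 246 steps of the class, computed alike, the median is 54%, and the middle eight tenths run from 53% to 55%: this step lies at the upper edge of that span, within a point of its end. These steps split at their median reaction energy, -9.5 kcal/mol: the more downhill half has its saddle points at a median of 54%, the other half at 54%: within a point of each other: in this class the two halves do not part; this step is of the less downhill half. Three classes computed alike, in the order of their median reaction energies, each with that median and with the median of how far the bonds have come at its saddle points: a 1,3-dipolar cycloaddition of a sulfine (a thiocarbonyl oxide) to an alkyne, 695 steps: -56.6 kcal/mol, 30%; this step's class, 246 steps: -9.5 kcal/mol, 54%; a 1,3-shift of a silyl group from carbon to oxygen, 171 steps: -7.8 kcal/mol, 54%. Over the steps of this step's class the bond in C3-C7's place is the further along at the saddle point in 0 of every 100, the one in C6-O9's place in 100; in 0 the two are level or no call can be made; in this step C6-O9 is the further along. A next step of this step's class has one point to allow for around the class's median: eight of ten or more of its steps keep within that. At ωB97M-V/def2-TZVP the median reaction energy for this step's class would be about -6 kcal/mol in place of -9.5 kcal/mol. At ωB97M-V/def2-TZVP the median reaction energy for the 1,3-dipolar cycloaddition of a sulfine to an alkyne would be about -49 kcal/mol in place of -56.6 kcal/mol. At ωB97M-V/def2-TZVP the median reaction energy for the 1,3-shift of a silyl group from carbon to oxygen would be about -10 kcal/mol in place of -7.8 kcal/mol.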